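`C1CCC(C[C@:2]2([Cl:8])[N:7]=[N:1]2)C1`

C2-N7 and C2-N1 are the two bonds that have to break: `C1CCC(C[C@:2]2([Cl:8])[N:7]=[N:1]2)C1>>C1CCC(C[C:2][Cl:8])C1.[N:7]#[N:1]`. The step drawn here, read from left to right, is a loss of dinitrogen from a diazirine to a carbene.

On the left stands one molecule, the diazirine `[Cl:8][C:2]1(CC2CCCC2)[N:7]=[N:1]1`. It holds two rings: a three-membered ring of one carbon and two nitrogen atoms, and a five-membered ring of carbon atoms alone. In the diazirine ring, C2 is bonded to N1 and to N7, and a double bond joins N7 and N1. C2 has four neighbours on the left and carries no hydrogen: N1, N7, the chlorine atom Cl8 and the carbon of a methylene group. That methylene group links C2 to one carbon of the cyclopentane ring. On the right stand two separate molecules. One is the carbene `[Cl:8][C:2]CC1CCCC1`, in which C2 is the carbene carbon, with two neighbours as drawn: Cl8 and the methylene carbon. The other is dinitrogen, `[N:7]#[N:1]`, built from N1 and N7. With C2-N7 and C2-N1 gone, the diazirine ring is open and the two nitrogen atoms have left C2. N7-N1, drawn as a double bond on the left, is drawn as a triple bond on the right. No bond is new between atoms that were apart on the left.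

Both levels are run on one set of geometries, from B3LYP-D3(BJ)/def2-SVP; the energies are electronic, in the gas phase; by reaction energy is meant the difference between the separate, relaxed molecules of the two sides. For this step the calculation gives a reaction energy of 12.1 kcal/mol at M06-2X/def2-TZVP and of 9.5 kcal/mol at ωB97M-V/def2-TZVP; that is a shift of -2.6 kcal/mol. In this class, with 107 steps counted, the shift has its median at -2.6 kcal/mol; -2.9 kcal/mol to -1.8 kcal/mol holds eight of ten; this step is among those counted and lies inside that span. With a further step of this class in hand, take 2.6 kcal/mol off the value at M06-2X/def2-TZVP, and the result estimates that step's reaction energy at ωB97M-V/def2-TZVP, give or take 0.8 kcal/mol (how far that span reaches from its median); the margin is on the shift between the two levels alone, not on how accurate either level is. Worked on this step, 12.1 kcal/mol less 2.6 kcal/mol makes 9.5 kcal/mol: the value at ωB97M-V/def2-TZVP, to the tenth.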